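What does it take, in energy, to turn the left side of this reaction into the right side? Here is the reaction as drawn: `[c:9]1(c2c(cc(OC)cc2)nc(C(=O)NCc2cc(ccc2)OC)[nH:4]1)=[O:7].[OH2:1]>>c1(C(NCc2cc(ccc2)OC)=O)nc2cc(OC)ccc2[c:9]([n:4]1)[OH:7].[OH2:1]`.

As drawn, the step is a proton shift from a nitrogen to the oxygen of the carbonyl group beside it, with water carrying the proton.

Read the structures with me. On the left, the substrate holds a six-membered ring with two nitrogens, fused to a benzene ring. N4 is one of those nitrogens, and it carries H4. Its neighbour C9 carries O7 as a carbonyl oxygen, and C9 is also bonded to a carbon of the fused benzene ring. On the other side of N4 stands the ring carbon that bears the amide group, whose nitrogen is joined through a methylene to a second benzene ring with a methoxy group. The water, with O1 at its centre, carries H1 and one further hydrogen.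

What has to change? O7-H1 forms and H4-O1 forms. N4-H4 breaks and H1-O1 breaks. C9-O7 becomes single. On the right, O7 carries the former H1, N4 carries no hydrogen, and O1 belongs to a water molecule again, now holding H4.

So look at the transition state. How long are the bonds that form and break there, and which of the new bonds is the shorter? H4-O1 in the transition state, 1.19 Å, is shorter than O7-H1, 1.24 Å. The bonds that break appear as N4-H4 at 1.32 Å at the transition state and H1-O1 at 1.19 Å at the saddle point. Set them beside N4-H4 of length 1.03 Å at the start of the path and H1-O1 at 0.97 Å at the start of the path. For the new bonds, the matching figures are O7-H1 at 0.99 Å at the path's product end and H4-O1 at 0.98 Å at the path's end.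

Now the bond orders: GFN2-xTB gave the bond orders, of Wiberg's kind. Around H1 you find O7-H1 with a bond order of 0.38 at the transition state and H1-O1 with a bond order of 0.46. Around H4 you find H4-O1 with a bond order of 0.50 and N4-H4 with a bond order of 0.37. And what of the carbonyl bond? The computed structure shows C9-O7 with a bond order of 1.38.

Now the energies: the scale is gas-phase electronic energy, from the partners' complex. The origin of both energies and geometries is a neural network potential named OrbMol v2. The potential was trained to match ωB97M-V/def2-TZVPD. Electronic energies were corrected by a small network taught on related steps at the potential's target DFT level.

What, then, does the step cost? The step meets an activation barrier of 18.2 kcal/mol. And how do the two sides of the reaction compare? The calculation yields an energy change of 5.8 kcal/mol between the minima at either end, with the products still together as one complex. A single conformer and arrangement of the partners was followed, and a lower one is not ruled out. The electronic energies hold no zero-point energy, while a hydrogen moves in this step.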